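The question is how the step `[H]/N=[C:6](/N)[CH:9](C)[O:5][C:1](C)=O>>C[CH:9]=[O:5].[H]/N=[C:6](/N)[C:1](C)=O` runs: which bonds change, in what sequence, where the transition state lies and how high the barrier is.

Start with the groups around the reacting atoms in the reactant `[H]/N=[C:6](/N)[CH:9](C)[O:5][C:1](C)=O`. C6 carries an imine group and an amino group, and its third neighbour is C9. C9 carries a methyl group, a hydrogen and O5. O5 links C9 to C1, and C1 carries a methyl group and a carbonyl oxygen, which makes O5 and C1 part of an ester group. The reactant has no ring as drawn, and neither product has one.

Now compare the two sides of the reaction. C1-C6 is a new bond, C9-C6 breaks and C1-O5 breaks, while C9-O5 rises to a double bond. One product, `C[CH:9]=[O:5]`, holds C9 and O5, with the methyl group and the hydrogen still on C9. The other product, `[H]/N=[C:6](/N)[C:1](C)=O`, holds C6 with its imine and amino groups, now joined to C1, which keeps its methyl group and carbonyl oxygen. No bond to hydrogen changes. The four reacting atoms C1, O5, C9 and C6 form a ring of four atoms at the transition state.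

That leaves four open points. In how many stages does the path run? Where on the path does the transition state lie? How high is the barrier? Do the three bonds C1-C6, C9-C6 and C1-O5 change together or one after the other?

For all that comes now, energies are given in electronic energy at B3LYP-D3(BJ)/def2-SVP in the gas phase, unless something else is named, and a barrier is counted from the minimum at the reactant end of the path. Likewise, by bond order is meant the Wiberg bond order in the IAO basis, by charge the IAO charge.

On the number of stages, the path runs in one stage. Along that path, the atom to watch is C6, with its distances to C1 and C9, and beside them the distance between C1 and O5 across the ring of four atoms. 50% into the stretch of the path in which the bonds change, the electronic energy at B3LYP-D3(BJ)/def2-SVP in the gas phase stands at 81.9 kcal/mol above the minimum at the reactant end of the path; C1-C6 is 2.03 Å long (bond order 0.35), C9-C6 is 2.08 Å long (0.37), C1-O5 is 1.77 Å long (0.46).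

The next place to look at is the saddle point itself. The transition state comes at 52% of the stretch of the path in which the bonds change, and judged by how far the bond changes have come, the transition state is central. The climb to it comes out as an 82.0 kcal/mol barrier in electronic energy above the minimum at the reactant end of the path at B3LYP-D3(BJ)/def2-SVP in the gas phase, and as an 85.5 kcal/mol barrier in electronic energy above the minimum at the reactant end of the path at ωB97M-V/def2-TZVP//B3LYP-D3(BJ)/def2-SVP in the gas phase.

Now take the sequence of the three bonds along the path. C9-C6 is half changed at 45% of the stretch of the path in which the bonds change, C1-O5 is half changed at 46% of that stretch, and C1-C6 is half changed at 57% of that stretch. For the two bonds at C6, at the transition state, C9-C6 is further along than C1-C6.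

On the far side of the saddle point, the same three bonds are the ones to look at: the new bond C1-C6 and the two breaking bonds C9-C6 and C1-O5. 99% into the stretch of the path in which the bonds change, the electronic energy at B3LYP-D3(BJ)/def2-SVP in the gas phase stands at 41.5 kcal/mol above the minimum at the reactant end of the path; C1-C6 is 1.61 Å long (bond order 0.87), C9-C6 is 2.50 Å long (0.03), C1-O5 is 2.20 Å long (0.07).

At 99% of that stretch the path is not yet at its end: the energy there lies 22.4 kcal/mol above the minimum at the product end of the path. The step has a reaction energy of 19.1 kcal/mol in electronic energy between the minima at the two ends of the path at B3LYP-D3(BJ)/def2-SVP in the gas phase.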